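How far has each new ring bond come at the saddle point of this step, and how high does that saddle point lie?

The step as drawn: `COC(=O)[CH:8]=[N+:9]=[N-:7].CC[N:6]=[C:1]=[S:4]>>CC/[N:6]=[C:1]1\[N:7]=[N:9][C@H:8](C(=O)OC)[S:4]1`. As drawn, from left to right, this step is a 1,3-dipolar cycloaddition of a diazo compound to an isothiocyanate. This way round at the carbon-sulfur double bond is one of several ways in which these two partners could add: at either double bond of the isothiocyanate group, and either way round at each; calculation alone does not settle which way such partners take in an experiment. Partner A is `COC(=O)[CH:8]=[N+:9]=[N-:7]`, which bears N7, C8 and N9, and partner B is `CC[N:6]=[C:1]=[S:4]`, which bears C1, S4 and N6.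

Note to self: read the structures before touching any numbers. In partner A the chain runs C8, N9, N7, with N7 at the terminus and C8 carrying one hydrogen and the methyl ester group. In partner B, C1 stands between S4 and N6, and N6 carries the ethyl group. Two bonds form: C8-S4 and N7-C1. So the two ends of the chain in partner A close onto the carbon-sulfur double bond of partner B. The product holds a five-membered ring of two carbons, two nitrogens and one sulfur. N6 stays outside that ring, double-bonded to C1. C8-N9 drops to a single bond, and so does S4-C1.

Open questions: does anything stand between the separated partners and the ring? Does one new bond carry more of the change at the saddle point? Which partner gives up electrons on the way there?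

Taking the path itself, the path has a single stage. By bond order is meant the Wiberg bond order in the IAO basis, by charge the IAO charge, at B3LYP-D3(BJ)/def2-SVP. The saddle point has lengths of 2.35 Å for C8-S4 and 2.05 Å for N7-C1 at the transition state. For comparison, the finished ring has C8-S4 measuring 1.83 Å at the product end of the path and N7-C1 measuring 1.45 Å.

Now the new bonds in terms of bond order. The bond order of C8-S4 at the transition state, 0.42, and that of N7-C1, 0.40, are about the same. C8-S4 stands at 43% of its change in bond order at the transition state, and N7-C1 stands at 40% of its change in bond order. On average the two forming bonds stand at 41% of their change in bond order. The step has a synchronicity of 0.96 at the transition state, and the saddle point is central.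

What about the old bonds? The two that end up single carry a C8-N9 bond order of 1.27 at the transition state and an S4-C1 bond order of 1.44. The two bonds drawn double on both sides of the arrow come in with an N9-N7 bond order of 2.18 and an N6-C1 bond order of 1.99.

On the electrons, partner A has given up 0.06 e of charge at the transition state, and partner B has taken up 0.06 e of charge at the transition state. For the frontier orbitals of the separated partners, the gap from the HOMO of partner B to the LUMO of partner A at B3LYP-D3(BJ)/def2-SVP, 4.5 eV, is smaller than the gap from the HOMO of partner A to the LUMO of partner B at B3LYP-D3(BJ)/def2-SVP, 6.8 eV.

Last question: the height of the saddle point and where the step ends. Here the level is ωB97M-V/def2-TZVP//B3LYP-D3(BJ)/def2-SVP in the gas phase, energies are told in free energy (harmonic, 1 atm) and a barrier is measured from the separated molecules, save where something else is named. The calculation gives a barrier of 44.3 kcal/mol above the separated molecules, in free energy (harmonic, 1 atm) at ωB97M-V/def2-TZVP//B3LYP-D3(BJ)/def2-SVP in the gas phase. The step ends with a 7.4 kcal/mol reaction energy between the separate, relaxed molecules of the two sides, in free energy (harmonic, 1 atm) at ωB97M-V/def2-TZVP//B3LYP-D3(BJ)/def2-SVP in the gas phase.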